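The question is this: how far along its path does the saddle point of this step lie, and where does that place the step among others of its class?

The groups at the reacting atoms can be read straight from the drawing, `[CH:6]#[N+:8][NH-:1].N#C[C:2]1=[CH:5]C(=O)C=CC1=O>>N#C[C@:2]12C(=O)C=CC(=O)[C@H:5]1[NH:1][N:8]=[CH:6]2`. On the left stands `[CH:6]#[N+:8][NH-:1]`, a chain of three atoms, and each of its two ends carries a single hydrogen as its one substituent. C6 bears a hydrogen and a triple bond to N8. N1 bears a hydrogen and the negative formal charge, and the central N8 bears the positive formal charge. Beside it stands `N#C[C:2]1=[CH:5]C(=O)C=CC1=O`, a quinone ring of six carbons. Its reacting atoms are C2 and C5, the two ends of a ring double bond. C2 bears the cyano group and C5 a hydrogen. Next to each of them stands a ring carbonyl group, whose carbon is bonded directly to C2 on the one side and to C5 on the other. A second carbon-carbon double bond links the two carbonyl carbons.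

The step drawn here, read from left to right, is a 1,3-dipolar cycloaddition of a nitrile imine to an alkene.

Two bonds form, C6-C2 and N1-C5. The carbon end of the chain joins the ring carbon that bears the cyano group, and the nitrogen end joins the ring carbon that bears the hydrogen. C2-C5 drops to a single bond, and C6-N8 drops to a double bond. N8-N1 is drawn as a single bond on both sides of the arrow. No bond breaks in the drawing, and two molecules become one, `N#C[C@@:2]12[CH:6]=[N:8][NH:1][C@@H:5]1C(=O)C=CC2=O`. There, C2 carries the cyano group, a carbonyl carbon, C5 and C6, and it has no hydrogen. C5 carries its hydrogen, the other carbonyl carbon, C2 and N1. Both C2 and C5 are now stereocentres. N1 keeps its hydrogen, N8 is double-bonded to C6, and C6 keeps its hydrogen. The formal charges are gone from the drawing. The cyano group, both carbonyl groups and the second carbon-carbon double bond stand unchanged. At the saddle point, the reacting atoms C6, N8, N1, C5 and C2 form a ring of five atoms.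

A bond's progress is the share made of its change in Wiberg bond order from end to end of the path; the energies, electronic, in the gas phase, at B3LYP-D3(BJ)/def2-SVP, count from the complex of the two partners. The step has a barrier of 5.1 kcal/mol and a reaction energy of -43.5 kcal/mol. The saddle point in numbers: C6-C2 2.33 Å (bond order 0.23) and N1-C5 2.22 Å (bond order 0.29). At the saddle point the two forming bonds have come 26% of their way on the mean; its class, 292 steps computed alike, has a median of 23%, with eight of ten from 19% to 26%: this step lies at the upper edge of that span, within a point of its end. Cut in two at their median reaction energy, -56.1 kcal/mol, these steps part so: the more downhill half has its saddle points at a median of 22%, the other half at 25%: in this class the bonds have come less far at the saddle points of the more downhill steps; this step is of the less downhill half. Its class beside two others computed alike, in the order of their median reaction energies; each gives that median and the median of how far the bonds have come at the saddle points: this step's own class, 292 steps: -56.1 kcal/mol, 23%; 66 steps of the kind a 1,3-dipolar cycloaddition of a nitrile sulfide to a carbonyl group: -23.5 kcal/mol, 32%; 59 steps of the kind a loss of dinitrogen from a diazirine to a carbene: +3.0 kcal/mol, 39%. Eight of ten or more of the steps of this step's class keep within 4 points of its median; allow for as much on a next step of the class; less far the more downhill that next step is. For steps of this kind the more reliable ωB97M-V/def2-TZVP puts the reaction energy about 7 kcal/mol lower than B3LYP-D3(BJ)/def2-SVP does, which would make it about -50 kcal/mol for this step. At ωB97M-V/def2-TZVP the median reaction energy for this step's class would be about -63 kcal/mol in place of -56.1 kcal/mol. At ωB97M-V/def2-TZVP the median reaction energy for the 1,3-dipolar cycloaddition of a nitrile sulfide to a carbonyl group would be about -36 kcal/mol in place of -23.5 kcal/mol. At ωB97M-V/def2-TZVP the median reaction energy for the loss of dinitrogen from a diazirine to a carbene would be about -2 kcal/mol in place of +3.0 kcal/mol, so over half of the steps counted for it are downhill, not uphill.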